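In `OC[C@:1]12[C@H](C3CC3)C[C@H:3]([N:8]=[N:5]1)[N:7]=[N:6]2>>OC[C:1]1=[N:5][N:8]=[CH:3]C[C@H]1C1CC1.[N:7]#[N:6]` two bonds have to break, C1-N6 and N7-C3, and nothing has to be made between atoms that start unbonded. The remaining changes are changes of bond type: C1-N5 and C3-N8 rise to double bonds, N8-N5 drops to a single bond, and N6-N7 ends as the triple bond of the departing dinitrogen. The reactant is a bicycle with bridgeheads C1 and C3. Three bridges join them: N8-N5, N6-N7 and a two-carbon bridge with the cyclopropyl group on the carbon next to C1. C1 also carries the hydroxymethyl group. Removing the N6-N7 bridge leaves a six-membered ring.

As drawn, from left to right, this step is a retro-Diels-Alder loss of dinitrogen from the bridged adduct of an azine and an alkene or allene.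

The saddle point and the minima on both sides were optimised at B3LYP-D3(BJ)/def2-SVP. On those geometries, B3LYP/def2-SVP and M06-2X/6-311+G(d,p) are single points. What does each of these levels do to the barrier, and how high does the barrier stand at each one?

For what comes next, unless something else is named, barriers are counted from the reactant at its lowest located minimum and given in electronic energy, in the gas phase, at B3LYP-D3(BJ)/def2-SVP. The first single point keeps the basis set of the geometry's own level. From B3LYP-D3(BJ)/def2-SVP to B3LYP/def2-SVP//B3LYP-D3(BJ)/def2-SVP the barrier, counted from the reactant at its lowest located minimum, moves by 0.4 kcal/mol: the two values count as about the same; both barriers are in electronic energy in the gas phase. The second single point differs in density functional and in basis set alike. From B3LYP-D3(BJ)/def2-SVP to M06-2X/6-311+G(d,p)//B3LYP-D3(BJ)/def2-SVP the barrier, counted from the reactant at its lowest located minimum, rises by 1.8 kcal/mol; both barriers are in electronic energy in the gas phase.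

Now to the barriers themselves, taken in the same order. The geometry's own level gives `OC[C@]12N=N[C@H](C[C@H]1C1CC1)N=N2` a barrier that comes to 10.7 kcal/mol above the reactant at its lowest located minimum, in electronic energy at B3LYP-D3(BJ)/def2-SVP in the gas phase. The first single point gives the same saddle point a barrier that comes to 10.3 kcal/mol above the reactant at its lowest located minimum, in electronic energy at B3LYP/def2-SVP//B3LYP-D3(BJ)/def2-SVP in the gas phase. The second single point gives it a barrier that comes to 12.5 kcal/mol above the reactant at its lowest located minimum, in electronic energy at M06-2X/6-311+G(d,p)//B3LYP-D3(BJ)/def2-SVP in the gas phase.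

What separates the two ends of the step, the bicycle on one side and `OCC1=NN=CC[C@H]1C1CC1` with `N#N` on the other? The geometry's own level gives a reaction energy that comes to -31.5 kcal/mol between the separate, relaxed molecules of the two sides, in electronic energy at B3LYP-D3(BJ)/def2-SVP in the gas phase. The first single point gives a reaction energy that comes to -37.4 kcal/mol between the separate, relaxed molecules of the two sides, in electronic energy at B3LYP/def2-SVP//B3LYP-D3(BJ)/def2-SVP in the gas phase. The second single point gives a reaction energy that comes to -35.2 kcal/mol between the separate, relaxed molecules of the two sides, in electronic energy at M06-2X/6-311+G(d,p)//B3LYP-D3(BJ)/def2-SVP in the gas phase.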